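`C[C:2]1=[CH:4]CC[CH:8]=[CH:6]1.[CH2:7]=[O:9]>>C[C:2]1=[CH:6][C@@H:8]2CC[C@H:4]1[CH2:7][O:9]2`

`N#C[C:2]1=[CH:4]CC[CH:8]=[CH:6]1.[CH2:7]=[O:9]>>N#C[C:2]1=[CH:6][C@H:8]2CC[C@@H:4]1[CH2:7][O:9]2`

Each of the two reactions drawn here, read from left to right, is a hetero-Diels-Alder reaction of a diene with a heterodienophile.

One change separates the two structures: the methyl member carries a methyl group on C2, the cyano member a cyano group on that same atom. Each diene is a six-membered carbon ring with two ring double bonds, and the partner in both members is formaldehyde. In the diene, C4-C2 and C6-C8 are the double bonds, joined through the C2-C6 single bond, so C4 and C8 are the diene ends. Formaldehyde brings C7 and O9. Two bonds form, the same in both members: C4-C7 and C8-O9. C7-O9 drops to a single bond. C4-C2 and C6-C8 each drop to a single bond, and C2-C6 rises to a double bond. No atom pair loses its bond altogether. The changed group sits on an inner carbon of the diene, next to C4, the atom that takes the new bond to C7; C2 itself forms no new bond. Through C6, C8 lies two bonds away from C2. Each product is a bicyclic ether with three two-atom bridges between its two bridgehead carbons. Those bridgeheads are C4 and C8. One bridge is the two methylene carbons of the old ring, one is C7-O9, and one is C2-C6, the double bond of the product, with the methyl or cyano group on C2.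

The zero of both barriers is the separated molecules; a gap is called only where it is larger than 1.0 kcal/mol; the numbers compared are electronic energies in the gas phase; both levels are asked on one set of geometries, optimised at B3LYP-D3(BJ)/def2-SVP.

The methyl member comes to a barrier of 14.1 kcal/mol at B3LYP-D3(BJ)/def2-SVP, the cyano member to one of 15.7 kcal/mol: the two lie 1.6 kcal/mol apart, and the methyl member has the lower barrier.

At B3LYP-D3(BJ)/def2-TZVP one finds a barrier of 17.3 kcal/mol for the methyl member and of 19.1 kcal/mol for the cyano member; between the two lies a gap of 1.8 kcal/mol, the methyl member being the lower.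

Set against B3LYP-D3(BJ)/def2-SVP, B3LYP-D3(BJ)/def2-TZVP moves the methyl member's barrier by +3.2 kcal/mol and the cyano member's by +3.4 kcal/mol; the cyano member's barrier less the methyl member's makes a gap of +1.6 kcal/mol before the change and of +1.8 kcal/mol after, a move of 0.2 kcal/mol.

Across 509 counted pairs of 516 reactions in this class, a barrier's move has a median size of 3.8 kcal/mol, a gap's move one of 0.3 kcal/mol, and eight of ten gaps move by no more than 0.9 kcal/mol; the order that is called at B3LYP-D3(BJ)/def2-SVP, in 357 pairs, stands at B3LYP-D3(BJ)/def2-TZVP in 334, is turned round in 1 and is too close to call in 22; the count holds this pair too.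

Turning to a further pair of the class, the gap at B3LYP-D3(BJ)/def2-TZVP is estimated as the gap at B3LYP-D3(BJ)/def2-SVP, plus or minus 0.9 kcal/mol in eight cases of ten; the barriers themselves move at least twice as far: 3.8 kcal/mol in the median against 0.3 kcal/mol; these numbers leave aside how near either level comes to the truth.

Here the gap moves by 0.2 kcal/mol and so lies within the 0.9 kcal/mol that eight of ten keep; and the order stands: the lower barrier is the methyl member's at B3LYP-D3(BJ)/def2-SVP and at B3LYP-D3(BJ)/def2-TZVP.

How often such an estimate holds was counted on some computed cases of the class; for further cases it may hold less often.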